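`COC[C:7](COC/[CH:8]=[CH:9]/[CH:5]=[CH2:3])=[CH2:2]`

A: C7 carries a methoxymethyl group and is double-bonded to C2, a methylene end. A tether of methylene, oxygen and methylene runs from C7 to C8, and C8 opens the diene C8, C9, C5, C3.

B: What has to change?

A: C3-C2 forms and C8-C7 forms. C5-C9 rises to a double bond, while C3-C5, C9-C8 and C2-C7 each drop to a single bond. The product is `COC[C@:7]12[CH2:2][CH2:3][CH:5]=[CH:9][C@@H:8]1COC2`, a six-membered ring fused to a five-membered ring that holds the tether's oxygen.

B: How high should the climb be, from the structures alone?

A: The forecaster reasoned that neither partner carries an activating group. It expected the trans tether geometry and the quaternary centre at C7 to push the barrier up further.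

B: And the energy of the whole step?

A: The forecaster argued that the step should be strongly exothermic since two carbon-carbon pi bonds become two sigma bonds. It expected the fused framework with its quaternary bridgehead to give back a part of that release.

B: How do we count?

A: Throughout, energies are given in electronic energy at ωB97M-V/def2-TZVP//B3LYP-D3(BJ)/def2-SVP in the gas phase, unless something else is named, and a barrier is counted from the reactant at its lowest located minimum. The calculation gives the trans transition state a barrier in electronic energy above the reactant at its lowest located minimum at ωB97M-V/def2-TZVP//B3LYP-D3(BJ)/def2-SVP in the gas phase that comes to 27.8 kcal/mol. For this climb, the blind forecast of 28.0 kcal/mol for the barrier in electronic energy above the reactant at its lowest located minimum at ωB97M-V/def2-TZVP//B3LYP-D3(BJ)/def2-SVP in the gas phase came out 0.2 kcal/mol too high, which counts as a hit. The whole step has a reaction energy in electronic energy between the separate, relaxed molecules of the two sides at ωB97M-V/def2-TZVP//B3LYP-D3(BJ)/def2-SVP in the gas phase that comes to -34.3 kcal/mol. The blind forecast of -35.0 kcal/mol for the reaction energy in electronic energy between the separate, relaxed molecules of the two sides at ωB97M-V/def2-TZVP//B3LYP-D3(BJ)/def2-SVP in the gas phase came out 0.7 kcal/mol too low, which counts as a hit.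

B: That is bare electronic energy. Zero-point energy next?

A: With zero-point energy the step has a barrier in electronic energy with zero-point energy above the reactant at its lowest located minimum at ωB97M-V/def2-TZVP//B3LYP-D3(BJ)/def2-SVP in the gas phase that comes to 28.5 kcal/mol. The enthalpy of activation is the difference in heat content between the saddle point and the reactant, before any entropy term comes in. Next comes a barrier in enthalpy above the reactant at its lowest located minimum at ωB97M-V/def2-TZVP//B3LYP-D3(BJ)/def2-SVP in the gas phase that comes to 27.1 kcal/mol.

B: And free energy?

A: The harmonic treatment brings a barrier in free energy (harmonic, 1 atm) above the reactant at its lowest located minimum at ωB97M-V/def2-TZVP//B3LYP-D3(BJ)/def2-SVP in the gas phase that comes to 32.1 kcal/mol. With the low modes treated apart, the saddle point stands at a barrier in free energy (low modes after Grimme, 1 atm) above the reactant at its lowest located minimum at ωB97M-V/def2-TZVP//B3LYP-D3(BJ)/def2-SVP in the gas phase that comes to 30.7 kcal/mol. At the other standard state the calculation has a barrier in free energy (harmonic, 1 M) above the reactant at its lowest located minimum at ωB97M-V/def2-TZVP//B3LYP-D3(BJ)/def2-SVP in the gas phase that comes to 32.1 kcal/mol and a barrier in free energy (low modes after Grimme, 1 M) above the reactant at its lowest located minimum at ωB97M-V/def2-TZVP//B3LYP-D3(BJ)/def2-SVP in the gas phase that comes to 30.7 kcal/mol.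

B: Same geometries, other levels?

A: The barrier in electronic energy above the reactant at its lowest located minimum in the gas phase, always with the saddle point and the minima on both sides as optimised at B3LYP-D3(BJ)/def2-SVP, comes to 23.3 kcal/mol at B3LYP-D3(BJ)/def2-SVP, 25.0 kcal/mol at M06-2X/6-31G(d), 22.7 kcal/mol at PBE0-D3(BJ)/def2-TZVP and 27.8 kcal/mol at ωB97M-V/def2-TZVP.

B: And against the geometry's own level?

A: For one functional, in electronic energy in the gas phase, the change from B3LYP-D3(BJ)/def2-SVP to M06-2X/6-31G(d)//B3LYP-D3(BJ)/def2-SVP raises the barrier, counted from the reactant at its lowest located minimum, by 1.7 kcal/mol. For another, in electronic energy in the gas phase, the change from B3LYP-D3(BJ)/def2-SVP to PBE0-D3(BJ)/def2-TZVP//B3LYP-D3(BJ)/def2-SVP moves the barrier, counted from the reactant at its lowest located minimum, by 0.6 kcal/mol, which counts as about the same.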